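As drawn, the two reactions share one partner, `CC(=O)/[CH:4]=[CH:9]/Cl`, and differ in the furan: `CC[c:5]1[cH:8][cH:6][cH:7]o1` in the ethyl member, `Br[c:5]1[cH:8][cH:6][cH:7]o1` in the bromo member. In both, the ring carbons C5 and C7 of the furan close onto the two alkene carbons of the partner, where C9 bears the chlorine and C4 the acetyl group. C5-C9 and C7-C4 are the two new bonds, and the reacting atoms form a ring of six atoms at the transition state. The path taken in both members is exo, with the acetyl carbonyl group s-cis to the C4-C9 double bond. The one change is the group on C5, an atom that itself gains a bond.

The forecaster reasoned that the furan would supply the electrons to the chloro enone. It reasoned that the barrier would depend on the furan's readiness to give up electron density. The ethyl group on C5 was expected to act as an electron donor and to stabilize positive character on the furan fragment. Bromine was expected to pull density away from the ring, and its lone pairs were expected to push back too weakly to make up the loss. The forecaster concluded that the ethyl member should have the lower barrier, and it guessed a clear gap between the two.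

The level is ωB97M-V/def2-TZVP//B3LYP-D3(BJ)/def2-SVP in the gas phase and the energies are given in electronic energy, unless something else is named; a barrier is counted from the separated molecules. The blind forecast that the ethyl member would have the lower barrier holds: the barrier in electronic energy above the separated molecules at ωB97M-V/def2-TZVP//B3LYP-D3(BJ)/def2-SVP in the gas phase for the bromo member, 19.7 kcal/mol, is higher than that for the ethyl member, 18.2 kcal/mol. The blind forecast of 2.0 kcal/mol for the gap by which the ethyl member would lie below the other, both barriers taken in electronic energy above the separated molecules at ωB97M-V/def2-TZVP//B3LYP-D3(BJ)/def2-SVP in the gas phase, came out 0.5 kcal/mol too large, which counts as a hit. Read from the ethyl member to the bromo member, the barrier in electronic energy above the separated molecules at ωB97M-V/def2-TZVP//B3LYP-D3(BJ)/def2-SVP in the gas phase of the bromo member lies 1.5 kcal/mol above that of the ethyl member.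

The next question is what happens at the reacting atoms. The group sits on C5, and the new bond at that carbon is C5-C9. C5-C9 at the transition state of the ethyl member, 1.97 Å, is shorter than that bond at the transition state of the bromo member, 2.01 Å. The other new bond, C7-C4, joins the furan to the acetyl-bearing carbon. C7-C4 at the transition state of the bromo member, 2.28 Å, is shorter than that bond at the transition state of the ethyl member, 2.32 Å. Within each member the two lengths can also be set against each other: C7-C4 at the transition state of the ethyl member, 2.32 Å, is longer than C5-C9, 1.97 Å, and C7-C4 at the transition state of the bromo member, 2.28 Å, is longer than C5-C9, 2.01 Å.

Lengths are one measure of these two bonds. By bond order is meant the Wiberg bond order in the IAO basis, at B3LYP-D3(BJ)/def2-SVP. For the overall progress, the mean share of their change in bond order that the two forming bonds have made at the transition state of the ethyl member, 45%, and that at the transition state of the bromo member, 44%, are about the same. Taken bond by bond, C5-C9 is further along than C7-C4 at the transition state of the ethyl member. How evenly the two bonds change is given by the synchronicity: the synchronicity at the transition state of the ethyl member, 0.77, is smaller than that at the transition state of the bromo member, 0.83. Placed on the path as a whole, the transition state is central in both members.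

Each step ends in a bridged product, `CC[C@]12C=C[C@H](O1)[C@H](C(C)=O)[C@H]2Cl` and `CC(=O)[C@H]1[C@@H]2C=C[C@@](Br)(O2)[C@@H]1Cl`. Between the two sides of the step, the reaction energy in electronic energy between the separate, relaxed molecules of the two sides at ωB97M-V/def2-TZVP//B3LYP-D3(BJ)/def2-SVP in the gas phase for the ethyl member, -15.0 kcal/mol, and that for the bromo member, -15.9 kcal/mol, are about the same. A second pair of barriers closes the comparison, and the barrier in electronic energy above the separated molecules at B3LYP-D3(BJ)/def2-SVP in the gas phase for the bromo member, 16.4 kcal/mol, is higher than that for the ethyl member, 14.7 kcal/mol.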